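The opening thought on seeing the structures concerns the ring carbon that bears chlorine and the oxygen of the phenoxide: `c12c[c:8](ncc2nnn1-c1ccc(cc1)OC)[Cl:1].[c:9]1([O-:2])ccccc1>>c1c[c:9]([O:2][c:8]2cc3n(nnc3cn2)-c2ccc(cc2)OC)ccc1.[Cl-:1]`. What happens here is an attack of an anion at an aromatic carbon that bears a halogen. In the product the oxygen bridges C8 and C9, and chloride stands alone. The forecaster reasoned that the ring nitrogen beside C8 could take up negative charge as the oxygen added. It reasoned that the fused triazole ring would withdraw further electron density and spread the charge. The forecaster judged the ring to be activated only moderately, and it pictured a saddle point with the oxygen substantially bonded and the chlorine only partly released. The forecaster argued that the naked phenoxide would be stabilised by its own delocalisation. It expected contacts with ring hydrogens to bind the two partners and to lower the reference point. Moving charge from the oxygen into the ring would have to overcome that stabilisation. It thought the entropy cost between the bound partners and the saddle point would be small. The forecaster concluded with one figure for the free energy barrier. It expected C8-O2 to be stretched but clearly engaged, and it expected C8-Cl1 to be lengthened around a nearly tetrahedral C8.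

Now the calculation. Both energies and geometries are those of the neural network potential OrbMol v2. Barriers start from the partners' complex, in gas-phase free energy (298 K and 1 atm, Grimme's treatment of low modes). For the attack on C8 the computation gives a barrier of 24.2 kcal/mol. The blind guess of 17.0 kcal/mol for the barrier ended up 7.2 kcal/mol too low. The overall step carries a -18.5 kcal/mol reaction energy, from one end of the path to the other, where the products remain together as one complex. The start is one located arrangement of the partners, in one conformer, which need not be the lowest.

What do the bonds look like at the saddle point? Wiberg bond orders and charges stem from GFN2-xTB. The bonds at C8 show a C8-O2 bond order of 0.47 at the transition state, beside a C8-Cl1 bond order of 0.90. Within the phenoxide, the link between the oxygen and its ring carbon shows a C9-O2 bond order of 1.19. Charge between the two partners is the next question. The phenoxide has given up electron density at the transition state, and the substrate has taken up electron density at the saddle point.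

The distances of the two bonds at C8 remain. The optimised structures give C8-O2 of length 1.37 Å in the path's last minimum and C8-O2 at 1.80 Å at the saddle. The guess of 1.90 Å for C8-O2 lay 0.10 Å too long. For the chlorine they give a C8-Cl1 separation of 1.74 Å at the start of the path and C8-Cl1 at 1.79 Å in the transition state. The forecast of 2.15 Å for C8-Cl1 proved 0.36 Å too long. The potential imitates ωB97M-V with def2-TZVPD. The energy of the saddle point was lowered by three tenths of a kcal/mol, to agree with DFT on steps of this kind.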